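`CO[C@@:3]1(C[Si](C)(C)C)[CH:1]=[CH:2][C:7]1=O`

A methoxy group and a trimethylsilylmethyl group both sit on C3, the ring carbon that carries no double bond. The silicon atom stands one methylene carbon away from C3. Next to C3 lie C7, the carbonyl carbon, and C1, one end of the ring double bond C1-C2. The drawn ring has four atoms, all of them carbon. The step as drawn is `CO[C@@:3]1(C[Si](C)(C)C)[CH:1]=[CH:2][C:7]1=O>>CO/[C:3](C[Si](C)(C)C)=[CH:1]\[CH:2]=[C:7]=O`.

The step drawn here, read from left to right, is an electrocyclic ring opening of a cyclobutenone to a vinylketene.

On the right-hand side the ring is gone, and C3, C1, C2 and C7 form an open chain. One bond breaks, C7-C3. C1-C3 rises to a double bond, C7-C2 rises to a double bond, and C2-C1 drops to a single bond. C7 keeps its oxygen, and C3 keeps both of its groups.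

The forecaster reasoned that a full carbon-carbon sigma bond would have to break here. It argued that the twisting motion would pass a geometry with the old bond largely gone and the new pi system only partly built. The forecaster argued that a donor oxygen on C3 would ease the opening if it rotated outward. The forecaster inferred from the drawn product that the methoxy group would rotate inward and the trimethylsilylmethyl group outward. Inward rotation should cost part of the donor benefit, and the silyl arm should add only weak help. The forecaster concluded that the barrier would sit near that of the unsubstituted system. The forecaster reasoned that bond breaking and pi bond formation would be coupled in a single pericyclic motion, so the path should run in one stage with one transition state. The forecaster expected a stretched breaking bond at the saddle with the ring still recognizable, and it judged that transition state to be central.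

For the numbers that come next, unless something else is named, an energy here is an electronic energy at B3LYP-D3(BJ)/def2-SVP in the gas phase, and a barrier is counted from the minimum at the reactant end of the path. The bond orders are of Wiberg's kind, in the IAO basis.

The place to look at on the way up is the ring bond that is to break. At 25% of the stretch of the path in which the bonds change the electronic energy at B3LYP-D3(BJ)/def2-SVP in the gas phase is 14.3 kcal/mol above the minimum at the reactant end of the path, with C7-C3 at 1.81 Å (bond order 0.75). How far along the stretch does this bond reach its midway mark? C7-C3 is half changed at 58% of the stretch of the path in which the bonds change. And where does the transition state lie? The transition state lies at 63% of that stretch. The height of that saddle comes out as a barrier of 29.7 kcal/mol in electronic energy above the minimum at the reactant end of the path at B3LYP-D3(BJ)/def2-SVP in the gas phase. Beside it stands a barrier of 34.7 kcal/mol in electronic energy above the minimum at the reactant end of the path at ωB97M-V/def2-TZVP//B3LYP-D3(BJ)/def2-SVP in the gas phase. As to the height, the blind forecast of 31.0 kcal/mol for the barrier in electronic energy above the minimum at the reactant end of the path at B3LYP-D3(BJ)/def2-SVP in the gas phase came out 1.3 kcal/mol too high, which counts as a hit. The blind forecast that the transition state would be central holds: judged by how far the bond changes have come, the transition state is central.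

Past the saddle, the same ring bond is the one to look at again. At 76% of the stretch of the path in which the bonds change the electronic energy at B3LYP-D3(BJ)/def2-SVP in the gas phase is 26.6 kcal/mol above the minimum at the reactant end of the path, with C7-C3 at 2.25 Å (bond order 0.25). At 76% of that stretch the path is not yet at its end: the energy there lies 36.8 kcal/mol above the minimum at the product end of the path. The calculation arrives at a -10.2 kcal/mol reaction energy in electronic energy between the minima at the two ends of the path at B3LYP-D3(BJ)/def2-SVP in the gas phase. The blind forecast that the path would run in one stage holds: along the path the bonds change in one stage.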